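Let's start with the groups that sit on the reacting atoms, and you can read all of them off this drawing: `CC(=O)c1ccc(C[S:2][O:7][CH2:1][C:3]#[CH:5])cc1>>CC(=O)c1ccc(C[S@@:2]([CH:5]=[C:3]=[CH2:1])=[O:7])cc1`. The step drawn here, read from left to right, is a [2,3]-sigmatropic rearrangement of a propargylic sulfenate to an allenyl sulfoxide.

What do you find on the left, in `[CH:5]#[C:3][CH2:1][O:7][S:2]Cc1ccc(C(C)=O)cc1`? S2 carries a methylene group that leads to a benzene ring, and that ring bears an acetyl group para to the methylene group. S2 has one other partner, O7, joined to it by a single bond. O7 in turn is singly bonded to C1, a methylene carbon. C1 is attached to C3, and C3 and C5 share a triple bond. C5 stands at the end of the chain and carries one hydrogen. This left-hand molecule, then, is a sulfenate with the propargyl group on oxygen and the benzyl group on sulfur.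

And on the right, in `[CH2:1]=[C:3]=[CH:5][S@@:2](=[O:7])Cc1ccc(C(C)=O)cc1`? Here O7 is doubly bonded to S2 and has no other partner. S2 is drawn with a defined configuration. C5 keeps its hydrogen and is doubly bonded to C3, and C3 is doubly bonded to C1, which gives an allene with a methylene end at C1. This right-hand molecule is the allenyl sulfoxide.

Which bonds differ between the two sides? C5-S2 is the new bond, and C1-O7 is lost. At the transition state, S2, O7, C1, C3 and C5 form a ring of five atoms.

One set of geometries, optimised at B3LYP-D3(BJ)/def2-SVP, serves both levels; each reaction energy is taken between the reactant and the product, each at its lowest located minimum; all energies are electronic energies in the gas phase. The reaction energy of this step is 1.8 kcal/mol at B3LYP-D3(BJ)/def2-SVP, -5.2 kcal/mol at ωB97M-V/def2-TZVP, a shift of -7.0 kcal/mol; the two levels give the reaction energy opposite signs. For this class (89 counted steps), the shift has a median of -7.8 kcal/mol, eight of ten from -9.2 kcal/mol to -6.7 kcal/mol; this step, one of those counted, lies inside that span. Given a further step of the class, its reaction energy at B3LYP-D3(BJ)/def2-SVP less 7.8 kcal/mol stands for the one at ωB97M-V/def2-TZVP, give or take 1.4 kcal/mol, as far as that span reaches from the median; the margin is on the shift between the two levels alone, not on how accurate either level is. For this step the rule yields 1.8 kcal/mol less 7.8 kcal/mol, that is -6.0 kcal/mol, where ωB97M-V/def2-TZVP gives -5.2 kcal/mol; the difference, 0.8 kcal/mol, is inside the margin.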